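`N#[C:8][C:3](=[O:5])[NH2:2]`

I start at C3. It carries three groups: the oxygen O5, the amino nitrogen N2 and the cyano carbon C8. So the amino group and the cyano group sit one atom apart, with C3 between them. The reaction as drawn is `N#[C:8][C:3](=[O:5])[NH2:2]>>[O+:5]#[C-:3].N#[C:8][NH2:2]`. C3 and O5 leave as carbon monoxide, and N2 ends up on C8.

I count the changes. Two bonds break, C3-C8 and C3-N2. One bond forms, N2-C8. C3-O5 is drawn double in the reactant and triple in carbon monoxide. All of this happens in the same step. At the saddle point, three of the four labelled atoms form a ring, and a bond that changes lies outside it.

Now the geometry. The saddle point and the minima on both sides were optimised at B3LYP-D3(BJ)/def2-SVP in the gas phase. Every other level is a single point on those geometries. How high is the barrier at each level? And how far does each level stand from the geometry's own number?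

I fix the convention now: unless something else is named, an energy here is an electronic energy at B3LYP-D3(BJ)/def2-SVP in the gas phase, and a barrier is counted from the minimum at the reactant end of the path. I start where the geometry was found. The calculation gives a barrier in electronic energy above the minimum at the reactant end of the path at B3LYP-D3(BJ)/def2-SVP in the gas phase that comes to 83.5 kcal/mol. Next I keep the basis set and change the method. Here I get a barrier in electronic energy above the minimum at the reactant end of the path at B3LYP/def2-SVP//B3LYP-D3(BJ)/def2-SVP in the gas phase that comes to 83.6 kcal/mol. Then I change both method and basis set. That step brings me to a barrier in electronic energy above the minimum at the reactant end of the path at ωB97M-V/def2-TZVP//B3LYP-D3(BJ)/def2-SVP in the gas phase that comes to 84.8 kcal/mol.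

Now the other end of the path. I take the levels in the same order. I start with a reaction energy in electronic energy between the minima at the two ends of the path at B3LYP-D3(BJ)/def2-SVP in the gas phase that comes to 20.1 kcal/mol. Next comes a reaction energy in electronic energy between the minima at the two ends of the path at B3LYP/def2-SVP//B3LYP-D3(BJ)/def2-SVP in the gas phase that comes to 19.3 kcal/mol. Then comes a reaction energy in electronic energy between the minima at the two ends of the path at ωB97M-V/def2-TZVP//B3LYP-D3(BJ)/def2-SVP in the gas phase that comes to 13.5 kcal/mol.

Back to the barrier, and now to the shifts, level by level. Set against B3LYP-D3(BJ)/def2-SVP, B3LYP/def2-SVP//B3LYP-D3(BJ)/def2-SVP moves the barrier, counted from the minimum at the reactant end of the path, by 0.1 kcal/mol, which counts as about the same, both in electronic energy in the gas phase. One level remains. Set against B3LYP-D3(BJ)/def2-SVP, ωB97M-V/def2-TZVP//B3LYP-D3(BJ)/def2-SVP raises the barrier, counted from the minimum at the reactant end of the path, by 1.3 kcal/mol, both in electronic energy in the gas phase.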